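`CO[C:8]1=[C:3](F)[CH2:6][N:5]=[N:4][CH2:2]1>>CO[C:8]([C:3](F)=[CH2:6])=[CH2:2].[N:5]#[N:4]`

`CO[C:8]1=[C:3](c2ccccn2)[CH2:6][N:5]=[N:4][CH2:2]1>>CO[C:8]([C:3](c1ccccn1)=[CH2:6])=[CH2:2].[N:5]#[N:4]`

Read from left to right, both reactions drawn here are of one class: each is a retro-Diels-Alder loss of dinitrogen from a 3,6-dihydropyridazine to a diene.

The fluoro member and the 2-pyridyl member share one ring and one way of coming apart. Each starts from a six-membered ring of four carbons and two nitrogens, which runs C2, N4, N5, C6, C3, C8 and back to C2. N4 and N5 carry a double bond, C3 and C8 carry another, and C2 and C6 are methylene carbons. C8 bears a methoxy group in both molecules. In both reactions C6-N5 and C2-N4 break, and no new connection between atoms is made. C6-C3 rises to a double bond, C8-C2 rises to a double bond, and C3-C8 drops to a single bond. N4-N5 ends as the triple bond of dinitrogen. The one change between the members is the group on C3: a fluorine atom in the fluoro member, and a 2-pyridyl group, attached through a ring carbon, in the 2-pyridyl member. C3 keeps its bonds to C6 and C8 and to this group, and it stands directly next to C6, an atom that gives up its bond to nitrogen. C8 lies between C3 and C2. The products are dinitrogen and an open-chain diene that keeps the methoxy group on C8 and the varied group on C3.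

Both members' barriers are counted from the reactant at its lowest located minimum; a gap is called only where it is larger than 1.0 kcal/mol; each structure is the one optimised at B3LYP-D3(BJ)/def2-SVP, whatever the level of its energy; electronic energy and the gas phase hold for every barrier here.

At B3LYP/def2-SVP the barrier is 12.5 kcal/mol for the fluoro member and 10.9 kcal/mol for the 2-pyridyl member; between the two lies a gap of 1.6 kcal/mol, the 2-pyridyl member being the lower.

The barriers at B3LYP-D3(BJ)/def2-SVP are 12.4 kcal/mol for the fluoro member and 10.5 kcal/mol for the 2-pyridyl member: the two lie 1.9 kcal/mol apart, and the 2-pyridyl member has the lower barrier.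

The change from B3LYP/def2-SVP to B3LYP-D3(BJ)/def2-SVP moves the fluoro member's barrier by -0.1 kcal/mol and the 2-pyridyl member's by -0.4 kcal/mol: the gap (the 2-pyridyl member's barrier less the fluoro member's) goes from -1.6 kcal/mol to -1.9 kcal/mol and so moves by 0.3 kcal/mol.

With 315 pairs of 253 reactions of this class counted, a barrier's move has a median size of 0.4 kcal/mol, a gap's move one of 0.3 kcal/mol, and eight of ten gaps move by no more than 0.8 kcal/mol; among the 159 pairs with a called gap at B3LYP/def2-SVP the order is the same at B3LYP-D3(BJ)/def2-SVP for 128, the other way round for 1 and too close to call for 30; this pair is one of those counted.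

When a further pair of the class is taken up, carry the gap over from B3LYP/def2-SVP to B3LYP-D3(BJ)/def2-SVP unchanged and allow 0.8 kcal/mol, which covers eight cases of ten; a barrier by itself moves by 0.4 kcal/mol in the median, more than a gap (0.3 kcal/mol) but less than twice as far; these numbers are on the change of level alone, not on how true either level is.

For this pair the gap's move is 0.3 kcal/mol: within the 0.8 kcal/mol of eight in ten; the 2-pyridyl member has the lower barrier at B3LYP/def2-SVP and at B3LYP-D3(BJ)/def2-SVP alike: the order holds.

How often such an estimate holds was counted on some computed cases of the class; for further cases it may hold less often.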